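The step `CO[C@H:6]([CH:5]=[CH2:1])[CH2:2][C:8](Cl)=[CH2:3]>>CO/[CH:6]=[CH:5]\[CH2:1][CH2:3][C:8](Cl)=[CH2:2]` has one bond to make, C1-C3, and one bond to break, C6-C2. In the reactant `[CH2:1]=[CH:5][C@H:6]([CH2:2][C:8](=[CH2:3])Cl)OC`, C6 bears the methoxy group and a vinyl group made up of C5 and C1. C6 is also joined through C2 to C8, which carries the chlorine and a double bond to the methylene end C3. Read along the chain C1, C5, C6, C2, C8, C3, the molecule is a six-carbon unit with a double bond at each end and the breaking bond in the middle. The new bond joins the two terminal carbons, C1 and C3. On the way to the product, C1-C5 drops to a single bond and C5-C6 rises to a double bond. At the other end of the chain, C8-C3 drops to a single bond and C2-C8 rises to a double bond. The methoxy group stays on C6 and the chlorine stays on C8.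

The step drawn here, read from left to right, is a Cope rearrangement.

The saddle point and the minima on both sides were optimised at B3LYP-D3(BJ)/def2-SVP, and every other level here is a single point on those structures. At the saddle point, the reacting atoms form a ring of six atoms in a boat shape. How high does this saddle point lie at each level, and how far do the numbers differ from one level to the next? What reaction energy does each level assign to the step?

Here the level is B3LYP-D3(BJ)/def2-SVP in the gas phase, energies are told in electronic energy and a barrier is measured from the reactant at its lowest located minimum, save where something else is named. The optimised structures give the step a 36.5 kcal/mol barrier in electronic energy above the reactant at its lowest located minimum at B3LYP-D3(BJ)/def2-SVP in the gas phase. The first single point yields a 41.7 kcal/mol barrier in electronic energy above the reactant at its lowest located minimum at M06-2X/def2-TZVP//B3LYP-D3(BJ)/def2-SVP in the gas phase. The second yields a 44.4 kcal/mol barrier in electronic energy above the reactant at its lowest located minimum at ωB97X-D/def2-SVP//B3LYP-D3(BJ)/def2-SVP in the gas phase.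

For the overall change from reactant to product, the optimised minima give a -3.2 kcal/mol reaction energy in electronic energy between the reactant and the product, each at its lowest located minimum at B3LYP-D3(BJ)/def2-SVP in the gas phase. The first single point yields a -2.3 kcal/mol reaction energy in electronic energy between the reactant and the product, each at its lowest located minimum at M06-2X/def2-TZVP//B3LYP-D3(BJ)/def2-SVP in the gas phase. The second yields a -3.3 kcal/mol reaction energy in electronic energy between the reactant and the product, each at its lowest located minimum at ωB97X-D/def2-SVP//B3LYP-D3(BJ)/def2-SVP in the gas phase.

With the barriers in hand, the remaining question is the size of each shift against the level of the optimisation. For the first single point, going from B3LYP-D3(BJ)/def2-SVP to M06-2X/def2-TZVP//B3LYP-D3(BJ)/def2-SVP, in electronic energy in the gas phase, raises the barrier, counted from the reactant at its lowest located minimum, by 5.2 kcal/mol. For the second, going from B3LYP-D3(BJ)/def2-SVP to ωB97X-D/def2-SVP//B3LYP-D3(BJ)/def2-SVP, in electronic energy in the gas phase, raises the barrier, counted from the reactant at its lowest located minimum, by 7.9 kcal/mol.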